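Look at the two molecules as drawn before you think of any energy. In `CC(C)[C:7]#[N+:6][O-:8]` the carbon C7 carries an isopropyl group and is joined to N6, which bears the formal positive charge, while O8 bears the negative one. In `O=C[C:4](Cl)=[CH2:3]` the carbon C4 holds both a chlorine and an aldehyde group, and C3 is a plain methylene end. What has to happen? C7-C4 forms and O8-C3 forms, and the product `CC(C)C1=NOC[C@]1(Cl)C=O` contains a ring of five atoms.

The forecaster reasoned that the aldehyde next to the alkene should make it a good partner for the alkyl-bearing nitrile oxide, which should keep the barrier down. It reasoned that bond formation between the isopropyl-bearing carbon and a carbon already carrying chlorine and aldehyde would push the barrier up again. For the reaction energy, the forecaster argued that two new sigma bonds in place of two pi bonds should release much energy. It thought that the lost conjugation of aldehyde and alkene would take some of that back.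

Now you need a convention: what follows is electronic energy at ωB97M-V/def2-TZVP on geometries from B3LYP-D3(BJ)/def2-SVP in the gas phase wherever nothing else is named, with each barrier counted from the separated molecules. The saddle point, with the aldehyde's carbonyl group s-trans to the reacting double bond, stands at a barrier in electronic energy above the separated molecules at ωB97M-V/def2-TZVP//B3LYP-D3(BJ)/def2-SVP in the gas phase that comes to 8.4 kcal/mol. The blind forecast of 13.5 kcal/mol for the barrier in electronic energy above the separated molecules at ωB97M-V/def2-TZVP//B3LYP-D3(BJ)/def2-SVP in the gas phase was 5.1 kcal/mol too high. On the energy of the whole step, the blind forecast of -41.0 kcal/mol for the reaction energy in electronic energy between the separate, relaxed molecules of the two sides at ωB97M-V/def2-TZVP//B3LYP-D3(BJ)/def2-SVP in the gas phase was 3.8 kcal/mol too high.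

Which other numbers describe this same saddle point? Go along the kinds of energy. With vibrations at their ground level you get a barrier in electronic energy with zero-point energy above the separated molecules at ωB97M-V/def2-TZVP//B3LYP-D3(BJ)/def2-SVP in the gas phase that comes to 9.4 kcal/mol. The enthalpy of activation is the gap in heat content between the saddle point and the starting point of the count, thermal and pressure-volume terms included on both sides. For this saddle point the calculation finds a barrier in enthalpy above the separated molecules at ωB97M-V/def2-TZVP//B3LYP-D3(BJ)/def2-SVP in the gas phase that comes to 8.8 kcal/mol. Then comes free energy, where going from electronic energy to free energy (harmonic, 1 atm) at B3LYP-D3(BJ)/def2-SVP in the gas phase raises the barrier, counted from the separated molecules, by 14.3 kcal/mol. With the low modes treated after Grimme and the standard state changed, the calculation gives a barrier in free energy (low modes after Grimme, 1 M) above the separated molecules at ωB97M-V/def2-TZVP//B3LYP-D3(BJ)/def2-SVP in the gas phase that comes to 21.2 kcal/mol.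

And from where do you count? The two partners form a complex on their way, and from it the climb is a barrier in electronic energy above the complex of the two partners at ωB97M-V/def2-TZVP//B3LYP-D3(BJ)/def2-SVP in the gas phase that comes to 16.3 kcal/mol.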